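The question: in the step `C([c:4]1occ[cH:3]1)n1cc(C(C(Nc2snc(c2)C)=O)=O)c2ccccc21.[CH3:6]>>c12c(cccc2)n(cc1C(=O)C(=O)Nc1snc(C)c1)C[C:4]1[C@@H:3](C=CO1)[CH3:6]`, which bonds change, how long are they at the saddle point, and how high does the barrier lie?

C3-C6 forms, joining the methyl carbon C6 to the ring carbon C3, and no bond breaks. C4-C3, a ring bond drawn double in the reactant, becomes single. As drawn, the step is an addition of a small carbon radical to a carbon of a five-membered aromatic ring. That ring has five members, one oxygen and four carbons. C3 bears a hydrogen. Its neighbour C4 bears the ring oxygen and a methylene group, and this methylene group links the ring to the indole nitrogen. In the product, C3 holds its hydrogen and the new methyl group, while C4 has three neighbours and is the radical centre. Nothing is drawn as changing in the chain with two carbonyl groups on the indole or in the isothiazole ring beyond it.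

How long is the new bond at the transition state, and what length does the ring bond have there? The optimised structures give C3-C6 of length 2.16 Å at the transition state, against a C3-C6 distance of 1.54 Å at the product end. For the ring bond, the calculation finds C4-C3 of length 1.35 Å at the path's start, a C4-C3 distance of 1.39 Å in the transition state and a C4-C3 distance of 1.50 Å at the end of the path.

What is the barrier, and where does the step finish? For the energies, the zero is the separate molecules, in gas-phase free energy (low modes after Grimme, 298 K, 1 atm). The source of both energies and geometries is the neural network potential OrbMol v2. This step has a barrier of 21.6 kcal/mol. Its balance comes out as a -2.6 kcal/mol reaction energy between the separate, relaxed molecules of both sides. The barrier rests on one starting conformer. The potential imitates ωB97M-V with def2-TZVPD. One shift fitted to DFT on similar steps raised the energy of the separated reactants by four tenths of a kcal/mol.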